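What barrier and what transition state belong to the step `COC(=O)C[N+:2](=[CH2:9])[O-:1].FC(F)(F)[C:3]#[C:7]C(F)(F)F>>COC(=O)C[N:2]1[CH2:9][C:3](C(F)(F)F)=[C:7](C(F)(F)F)[O:1]1`, and how far have the changing bonds come at that saddle point?

The forecaster mistook the unsubstituted methylene carbon C9 for the more nucleophilic end of the dipole, which in a nitrone is the oxygen. The step drawn here, read from left to right, is a 1,3-dipolar cycloaddition of a nitrone to an alkyne. Partner A is `[CH2:9]=[N+:2]([O-:1])CC(=O)OC`, which bears O1, N2 and C9, and partner B is `FC(F)(F)[C:3]#[C:7]C(F)(F)F`, which bears C3 and C7.

As drawn, C9 becomes bonded to C3 and O1 becomes bonded to C7. These two new bonds close a ring of five atoms: O1, N2, C9, C3 and C7. C9-N2 drops to a single bond. C3-C7 drops to a double bond. O1 carries the formal negative charge of the nitrone and N2 its formal positive charge. Each alkyne carbon bears a trifluoromethyl group, and N2 carries a methylene group linked to the ester group.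

The forecaster reasoned that the two trifluoromethyl groups would make the alkyne strongly electrophilic. It expected electron flow from the nitrone to the alkyne to be the main interaction. The forecaster argued that the two alkyne carbons bore the same group and that any difference between the forming bonds should come from the dipole alone. It pictured an asynchronous attack. The forecaster expected C9-C3 to be the shorter of the two forming bonds at the transition state, with O1-C7 somewhat longer.

For the barrier, the forecaster thought that the linear alkyne must bend and that the bending should cost energy. It reasoned that the electrophilic partner would lower the barrier against an alkyne lacking such groups. The forecaster judged that the ester group was too remote to change the picture much. It guessed a figure for the barrier from these opposing effects.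

The forecaster expected a strongly exothermic step since two pi bonds would become two sigma bonds. It reasoned that the alkyne should be only partly bent at the saddle point. The forecaster concluded that the transition state would be early.

The calculation locates a saddle point with a single imaginary frequency of 286i cm-1, and the path has a single stage. Of the stretching of the two forming bonds in the imaginary mode, C9-C3 makes up 70%, and of the stretching of the two forming bonds in the imaginary mode, O1-C7 makes up 30%.

How far apart are the reacting atoms at that point? The optimised structure has a C9-C3 distance of 2.25 Å at the transition state. The forecast of 2.20 Å for C9-C3 was 0.05 Å too short, which counts as a hit. Turning to the carbon-oxygen bond, the same structure has an O1-C7 distance of 2.10 Å; the forecast of 2.40 Å for O1-C7 was 0.30 Å too long. The guess that C9-C3 would be the shorter forming bond does not hold. In the product ring the two bonds stand at a C9-C3 distance of 1.51 Å at the product end of the path and an O1-C7 distance of 1.35 Å.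

How far have the forming bonds come in electronic terms? For this question, by bond order is meant the Wiberg bond order in the IAO basis, by charge the IAO charge, at B3LYP-D3(BJ)/def2-SVP. The bond order of C9-C3 at the transition state, 0.29, and that of O1-C7, 0.29, are about the same. At the transition state, C9-C3 and O1-C7 are about equally far along. C9-C3 has made 28% of its change in bond order at the transition state, and O1-C7 has made 25% of its change in bond order. The two forming bonds have made 27% of their change in bond order on average. The blind forecast that the transition state would be early holds: the saddle point is early.

What of the bonds already present in the partners? Among them, the saddle point has a bond order of 1.44 for C9-N2 at the transition state, a bond order of 2.45 for C3-C7 and a bond order of 1.25 for N2-O1.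

What passes between the two molecules at this point? Here partner A has given up 0.14 e of charge at the transition state, and partner B has taken up 0.14 e of charge at the transition state.

Which pair of frontier orbitals stands closest? Partner A has the HOMO of partner A at -6.3 eV at B3LYP-D3(BJ)/def2-SVP, and partner B has the LUMO of partner B at -1.3 eV at B3LYP-D3(BJ)/def2-SVP. The gap from the HOMO of partner A to the LUMO of partner B at B3LYP-D3(BJ)/def2-SVP, 5.0 eV, is smaller than the gap from the HOMO of partner B to the LUMO of partner A at B3LYP-D3(BJ)/def2-SVP, 8.7 eV.

What remains is the energy of the step. For everything that comes next, unless something else is named, an energy here is an electronic energy at ωB97M-V/def2-TZVP on geometries from B3LYP-D3(BJ)/def2-SVP in the gas phase, and a barrier is counted from the complex of the two partners. What does reshaping cost each partner on the way to the saddle point? The electronic distortion energy of partner A at B3LYP-D3(BJ)/def2-SVP in the gas phase, 8.8 kcal/mol, is smaller than that of partner B, 10.0 kcal/mol. Against that cost stands an electronic interaction energy of -22.9 kcal/mol between the two distorted partners at the transition state at B3LYP-D3(BJ)/def2-SVP in the gas phase.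

Over the whole step, the calculation gives a reaction energy in electronic energy between the minima at the two ends of the path at ωB97M-V/def2-TZVP//B3LYP-D3(BJ)/def2-SVP in the gas phase that comes to -54.7 kcal/mol.

How high is the step from the complex? The climb comes out as a barrier of 9.2 kcal/mol in electronic energy above the complex of the two partners at ωB97M-V/def2-TZVP//B3LYP-D3(BJ)/def2-SVP in the gas phase; the blind forecast of 14.0 kcal/mol for the barrier in electronic energy above the complex of the two partners at ωB97M-V/def2-TZVP//B3LYP-D3(BJ)/def2-SVP in the gas phase was 4.8 kcal/mol too high.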